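Look with me at the left side of `C[Si:5](C)(C)[N:2]1CC[C@@H](C(=O)C(F)(F)F)[C:1]1=[O:9]>>C[Si:5](C)(C)[O:9][C:1]1=[N:2]CC[C@H]1C(=O)C(F)(F)F`. On N2 sits a trimethylsilyl group: Si5 carries three methyl groups and is bonded to the ring nitrogen. Next to N2 stands C1, a carbonyl carbon, double-bonded to O9. N2 and C1 are therefore the two central atoms of an amide unit closed into a ring. The ring is five-membered, with one nitrogen and four carbons. What is on the other side of C1? A ring carbon with one hydrogen, and on that carbon a trifluoroacetyl group, whose carbonyl takes no part in this step. Two methylene groups complete the ring, linking that carbon back to N2.

Now read across the arrow. What has changed on the right? Si5 stands on O9, and N2 has lost its silyl group. The silyl group has travelled within one molecule, between two atoms that share the neighbour C1. How many bonds to silicon are made and broken? One of each. The double bond of the amide unit has also changed its place: it now lies inside the ring, between C1 and N2, and O9 hangs on C1 by a single bond. The trifluoroacetyl group stays where it was, and the ring carbon bearing it keeps its configuration as drawn. Product and reactant are isomers: the same atoms, new connections. No second molecule takes part.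

How high is the saddle point of this transfer? Energies are electronic, at B3LYP-D3(BJ)/def2-SVP; the barrier is counted from the minimum at the reactant end of the path; each number in a solvent rests on single points at the gas-phase geometries and is set against the gas phase; 0.5 kcal/mol or less counts as about the same. For the silyl transfer from N2 to O9, the calculation finds a barrier of 29.2 kcal/mol in the gas phase. For acetonitrile, the conductor-like model raises the barrier by 1.5 kcal/mol; SMD raises it by 0.9 kcal/mol. Si5 keeps its three methyl groups on both sides of the arrow. For toluene, the conductor-like model raises the barrier by 0.8 kcal/mol; SMD raises it by 0.5 kcal/mol: the second counts as about the same as in the gas phase. Acetonitrile leaves the barrier 0.7 kcal/mol above where toluene leaves it, both in the conductor-like model. By charge is meant the IAO charge. The labelled atoms are the silicon Si5, the ring nitrogen N2, the ring carbon C1 and the oxygen O9, and at them Si5-O9 forms, Si5-N2 breaks, N2-C1 rises to a double bond and C1-O9 drops to a single bond. At the transition state the labelled atoms bear about as much charge, signs aside, as at the reactant end of the path. In every 100 steps computed alike whose labelled atoms bear about as much charge, signs aside, at the transition state, acetonitrile in the conductor-like model lowers the barrier in 46, raises it in 18 and leaves it about the same in 36: this step belongs to the 18 with the higher barrier; in SMD acetonitrile raises this step's barrier.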